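`CC(=O)c1ccc([C:8]2=[CH:1][C@@H:3]3O[C@H:7]2[CH:6]=[CH:4]3)cc1`

The bonds to look at are C3-C1 and C7-C8, labelled in this reaction: `CC(=O)c1ccc([C:8]2=[CH:1][C@@H:3]3O[C@H:7]2[CH:6]=[CH:4]3)cc1>>CC(=O)c1ccc([C:8]#[CH:1])cc1.o1[cH:3][cH:4][cH:6][cH:7]1`. As drawn, from left to right, this step is a retro-Diels-Alder loss of an alkyne from a 7-oxanorbornadiene to a furan.

The reactant is a bridged bicycle. Its six-membered carbon ring runs through C3, C1, C8, C7, C6 and C4, and one oxygen atom spans that ring, joining C3 to C7. C3 and C7 are the bridgeheads. Each carries one hydrogen, and they are the two stereocentres of the molecule. Two carbon-carbon double bonds link the bridgeheads by separate routes, one between C8 and C1 and one between C4 and C6. C1, C4 and C6 each bear one hydrogen. C8 bears the one substituent, a benzene ring with an acetyl group para to C8.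

Two bonds have to break, C3-C1 and C7-C8, and no bond forms between atoms that start apart. Everything else is a change of order among bonds already present. C8-C1 rises to a triple bond. C4-C6 drops to a single bond. C3-C4 rises to a double bond, and C6-C7 rises to a double bond.

What is new on one side is a terminal alkyne: C1 keeps its hydrogen at the end of the triple bond, and C8 keeps the benzene ring. What is new on the other side is a flat five-membered furan ring of the oxygen, C3, C4, C6 and C7, with the oxygen still bonded to C3 and C7 and one hydrogen on each ring carbon. The acetyl group and its benzene ring come through untouched.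

Barriers from the reactant at its lowest located minimum, in electronic energy, in the gas phase, on geometries optimised at B3LYP-D3(BJ)/def2-SVP. From B3LYP/def2-SVP to B3LYP-D3(BJ)/def2-SVP this step's barrier goes from 33.9 kcal/mol to 34.4 kcal/mol: by +0.5 kcal/mol. That move has a median of -0.1 kcal/mol in its class (153 steps computed alike) and runs from -0.5 kcal/mol to +0.7 kcal/mol in eight of ten: this step lies inside that span. Between B3LYP/def2-SVP and B3LYP-D3(BJ)/def2-SVP the class's median move is small, -0.1 kcal/mol: on a next step of this class computed alike it is the allowance that counts: 0.8 kcal/mol around the barrier at B3LYP/def2-SVP with the median added, as in eight of ten or more of these steps. Tried on this step: 33.8 kcal/mol expected, 34.4 kcal/mol found at B3LYP-D3(BJ)/def2-SVP: off by 0.6 kcal/mol, inside the allowance. With the geometries unchanged, a better level, ωB97M-V/def2-TZVP, gives this step a barrier of 42.0 kcal/mol.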